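`CC(C)O/[CH:5]=[CH:7]\[CH2:6][O:8][C:1]#[N:9]>>CC(C)O[C@@H:5]([CH:7]=[CH2:6])[N:9]=[C:1]=[O:8]`

`CO/[CH:5]=[CH:7]\[CH2:6][O:8][C:1]#[N:9]>>CO[C@@H:5]([CH:7]=[CH2:6])[N:9]=[C:1]=[O:8]`

One class holds both reactions shown: taken from left to right as drawn, either one is a [3,3]-sigmatropic rearrangement of an allylic cyanate or thiocyanate to an isocyanate or isothiocyanate.

One group separates the two structures: the isopropoxy member carries an isopropoxy group on C5 where the methoxy member carries a methoxy group. On the left-hand side of each reaction stands an allylic cyanate. Its alkoxy oxygen is bonded to C5, a double bond joins C5 and C7, and a single bond joins C7 to the methylene carbon C6. C6 bears O8, and O8 is bonded to C1, the carbon of the cyano group, with its triple bond to N9. On the right-hand side stands an isocyanate, made up of N9, C1 and O8, on a carbon that also bears a vinyl group of C7 and C6. For both reactions alike, N9-C5 is the new bond and O8-C6 is gone. C7-C5 drops to a single bond, C6-C7 rises to a double bond, C1-O8 rises to a double bond, and N9-C1 goes from triple to double. The changed group is bonded through its oxygen to C5, one of the atoms whose bonds change. On the left-hand side C5 is an alkene carbon; on the right-hand side it is the carbon holding N9.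

Reactants and products keep their gas-phase structures, and the solvent model is applied to these in a single-point calculation; what is compared throughout is the electronic reaction energy at B3LYP-D3(BJ)/def2-SVP; one definition serves both members: right-hand side less left-hand side, taken between the reactant and the product, each at its lowest located minimum; lower means further towards the negative; at 1.0 kcal/mol or less apart, two reaction energies are too close to call. Taken in the gas phase, the reaction energy is -25.0 kcal/mol in the isopropoxy member's case and -26.7 kcal/mol in the methoxy member's; the methoxy member's reaction energy is the lower of the two, by 1.7 kcal/mol. In a conductor-like polarizable continuum model of acetonitrile the isopropoxy member shows a reaction energy of -21.7 kcal/mol, the methoxy member one of -23.6 kcal/mol, so that the methoxy member lies 1.9 kcal/mol lower. The methoxy member's reaction energy less the isopropoxy member's equals the energy of an exchange on paper, in which the methoxy member's reaction runs forwards and the isopropoxy member's backwards. On going from the gas phase to the conductor-like model of acetonitrile the reaction energy of the isopropoxy member shifts by +3.3 kcal/mol, the one of the methoxy member by +3.1 kcal/mol; the difference reads -1.7 kcal/mol in the gas phase and -1.9 kcal/mol in the conductor-like model of acetonitrile and so changes by 0.2 kcal/mol. In this class, where 205 pairs of 147 reactions are counted, signs aside, the median is 2.8 kcal/mol for a reaction energy's shift and 0.5 kcal/mol for a difference's change, and 1.0 kcal/mol bounds the change in eight pairs out of ten; a lower member is named in the gas phase in 151 pairs; in the conductor-like model of acetonitrile that member stays lower in 136, gives way in none, and the call is too close in 15; this pair is part of that count. In the case of one more pair from this class, take the difference in the conductor-like model of acetonitrile to be its value in the gas phase: within 1.0 kcal/mol of that value eight times out of ten; of the 151 ranked pairs the ranking survives in 136; single reaction energies are shifted at least twice as much, 2.8 kcal/mol against 0.5 kcal/mol in the median; the 1.0 kcal/mol reflects how the differences scatter, not how accurate the continuum model is. The rule, applied to this pair, misses by 0.2 kcal/mol, within the 1.0 kcal/mol allowed; in the gas phase as in the conductor-like model of acetonitrile, the lower reaction energy belongs to the methoxy member.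

How often such an estimate holds was counted on some computed cases of the class; for further cases it may hold less often.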